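At the reactant end of the path two separate molecules stand side by side, and the whole step is drawn as `CC(C)/[CH:7]=[S+:2]/[O-:4].C/[CH:5]=[CH:9]/c1ccoc1>>CC(C)[C@@H:7]1[S:2][O:4][C@@H:5](C)[C@@H:9]1c1ccoc1`. As drawn, from left to right, this step is a 1,3-dipolar cycloaddition of a sulfine (a thiocarbonyl oxide) to an alkene. The sulfine, `CC(C)/[CH:7]=[S+:2]/[O-:4]`, is built on a chain of three atoms, C7, S2 and O4. C7 carries an isopropyl group and one hydrogen and is doubly bonded to S2; S2 bears a formal positive charge and O4 a formal negative one. The alkene, `C/[CH:5]=[CH:9]/c1ccoc1`, has its double bond between C5 and C9. C5 carries a methyl group, and C9 carries a furan ring, which the drawn reaction leaves untouched.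

Comparing the two sides of the drawing, two bonds form: C7-C9 and O4-C5. A five-membered ring closes through C7, S2, O4, C5 and C9, in which C7 sits between S2 and C9, and O4 between S2 and C5. C9-C5 drops to a single bond, and so does C7-S2. The isopropyl group stays on C7, the methyl group on C5 and the furan ring on C9. In the product S2 is bonded to C7 and O4, and the formal charges are gone.

What the drawing leaves open is how high the path climbs and where on it the transition state stands. The path in question is the exo one, with the methyl group on C5 as the reference group. For the energies, the level is B3LYP-D3(BJ)/def2-SVP in the gas phase and the energies are given in electronic energy, unless something else is named; a barrier is counted from the complex of the two partners. For the bonds, the bond orders are of Wiberg's kind, in the IAO basis. The path runs in one stage.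

The pairs to watch are C7 with C9 and O4 with C5. What separates them at the near end of the stretch? At 2% of the stretch of the path in which the bonds change the electronic energy at B3LYP-D3(BJ)/def2-SVP in the gas phase is 4.7 kcal/mol above the complex of the two partners, with C7-C9 at 2.73 Å (bond order 0.06), O4-C5 at 2.55 Å (0.07).

Where does the transition state lie? The transition state lies at 48% of the stretch of the path in which the bonds change. How does it stand with the bond changes there? Judged by how far the bond changes have come, the transition state is early. How high is this saddle point? The climb comes to a barrier of 14.2 kcal/mol in electronic energy above the complex of the two partners at B3LYP-D3(BJ)/def2-SVP in the gas phase. Beside it stands a barrier of 21.8 kcal/mol in electronic energy above the complex of the two partners at ωB97M-V/def2-TZVP//B3LYP-D3(BJ)/def2-SVP in the gas phase.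

The bonds to read once more are C7-C9 and O4-C5. At 49% of the stretch of the path in which the bonds change the electronic energy at B3LYP-D3(BJ)/def2-SVP in the gas phase is 14.2 kcal/mol above the complex of the two partners, with C7-C9 at 2.25 Å (bond order 0.37), O4-C5 at 2.04 Å (0.38). The point at 49% of that stretch is not the path's end: its energy stands 43.7 kcal/mol above the minimum at the product end of the path. The calculation finds a reaction energy of -29.5 kcal/mol in electronic energy between the minima at the two ends of the path at B3LYP-D3(BJ)/def2-SVP in the gas phase. Oxidised sulfur needs a larger basis than def2-SVP. With the geometries unchanged, a better level, ωB97M-V/def2-TZVP, gives this step a reaction energy of -26.0 kcal/mol.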